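`CCC[C-:7]([C:6](C)=[CH2:5])[N+:4](C)=[CH2:8]`

A: Both reactions start from one core. C7 carries the formal negative charge and is bonded to C6 and to N4. N4 carries the formal positive charge, a methyl group and a double bond to the methylene end C8. C6 carries a methyl group and a double bond to the methylene end C5. The propyl member is drawn `CCC[C-:7]([C:6](C)=[CH2:5])[N+:4](C)=[CH2:8]>>CCC[C:7]1=[C:6](C)[CH2:5][CH2:8][N:4]1C`, and the 4-nitrophenyl member `C[C:6](=[CH2:5])[C-:7](c1ccc([N+](=O)[O-])cc1)[N+:4](C)=[CH2:8]>>C[C:6]1=[C:7](c2ccc([N+](=O)[O-])cc2)[N:4](C)[CH2:8][CH2:5]1`.

B: Which bonds change as drawn?

A: C8-C5 forms. C7-C6 rises to a double bond, N4-C8 drops to a single bond and C6-C5 drops to a single bond. The product holds a five-membered ring.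

B: And what separates the two reactions?

A: One group, the one on C7: propyl in one member, 4-nitrophenyl in the other. It stands on an end of C7-C6. C7 itself lies between C6 and N4, the atoms that carry C5 and C8, and the group is bonded to neither C5 nor C8.

B: Does that group touch the barrier at all? And does it touch the new bond, or the charge at the ends of that bond?

A: For the energies, the level is ωB97M-V/def2-TZVP//B3LYP-D3(BJ)/def2-SVP in the gas phase, the energies are given in electronic energy and a barrier is counted from the reactant at its lowest located minimum, unless something else is named. Taking the two members in turn, from the propyl member to the 4-nitrophenyl member the barrier in electronic energy above the reactant at its lowest located minimum at ωB97M-V/def2-TZVP//B3LYP-D3(BJ)/def2-SVP in the gas phase goes up by 3.2 kcal/mol, from 8.2 kcal/mol to 11.4 kcal/mol.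

B: And the barriers from the geometry calculation alone?

A: The barrier in electronic energy above the reactant at its lowest located minimum at B3LYP-D3(BJ)/def2-SVP in the gas phase for the 4-nitrophenyl member, 12.6 kcal/mol, is higher than that for the propyl member, 8.8 kcal/mol.

B: Now the saddle points. Where does each stand on its path?

A: For the electronic structure, charges are IAO charges and bond orders are Wiberg bond orders in the IAO basis, at B3LYP-D3(BJ)/def2-SVP. Along the path, the transition state is early in both members.

B: How long is C8-C5 there?

A: In the optimised structures, C8-C5 at the transition state of the propyl member, 2.49 Å, is longer than that bond at the transition state of the 4-nitrophenyl member, 2.45 Å.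

B: Where does each step end?

A: With the ring closed, the reaction energy in electronic energy between the reactant and the product, each at its lowest located minimum at ωB97M-V/def2-TZVP//B3LYP-D3(BJ)/def2-SVP in the gas phase for the propyl member, -51.8 kcal/mol, is lower than that for the 4-nitrophenyl member, -49.3 kcal/mol.

B: Back to the saddle points and the ends of the new bond. What charge does C5 carry?

A: The charge on C5 at the transition state of the propyl member, -0.36 e, and that at the transition state of the 4-nitrophenyl member, -0.36 e, are about the same.

B: And C8, the atom bonded to N4?

A: The charge on C8 at the transition state of the propyl member, -0.27 e, is more negative than that at the transition state of the 4-nitrophenyl member, -0.22 e.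

B: Does the barrier go along with the charge on C8 in this pair?

A: In this pair the lower barrier in electronic energy above the reactant at its lowest located minimum at ωB97M-V/def2-TZVP//B3LYP-D3(BJ)/def2-SVP in the gas phase goes with the more negative charge on C8 at the transition state.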